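Two bonds have to be made in `CC(=O)[N-:3][N+:5](C)=[CH2:4].COC(OC)[C:8]#[CH:2]>>COC(OC)[C:8]1=[CH:2][CH2:4][N:5](C)[N:3]1C(C)=O`: C4-C2 and N3-C8. Neither exists in the two molecules on the left.

As drawn, from left to right, this step is a 1,3-dipolar cycloaddition of an azomethine imine to an alkyne.

Throughout, by bond order is meant the Wiberg bond order in the IAO basis, by charge the IAO charge. Two bonds already present are touched as well, as drawn: C4-N5 drops to a single bond, and C2-C8 goes from the triple bond of the alkyne to the double bond of the ring.

Now the left side, atom by atom. In `CC(=O)[N-:3][N+:5](C)=[CH2:4]`, C4 is a methylene end doubly bonded to N5. N5 carries a methyl group and the formal positive charge. N3, joined to N5, carries an acetyl group and the formal negative charge. In `COC(OC)[C:8]#[CH:2]`, C2 is the end of the triple bond and bears a hydrogen, while C8 bears the dimethoxymethyl group.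

The product `COC(OC)[C:8]1=[CH:2][CH2:4][N:5](C)[N:3]1C(C)=O` holds a five-membered ring. That ring runs C8, C2, C4, N5, N3 and back to C8, with the acetyl group on N3, the methyl group on N5 and the dimethoxymethyl group on C8.

The path from left to right can now be followed through C4 and C2 on one side, N3 and C8 on the other. Energies are given in electronic energy at B3LYP-D3(BJ)/def2-SVP in the gas phase and a barrier is counted from the complex of the two partners, unless something else is named. Take the distances between those two pairs of atoms on the climb. 25% of the way along the stretch of the path in which the bonds change, the electronic energy at B3LYP-D3(BJ)/def2-SVP in the gas phase lies 10.7 kcal/mol above the complex of the two partners; C4-C2 measures 2.34 Å (bond order 0.20), N3-C8 measures 2.46 Å (0.15).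

Where does the transition state lie? 33% of the stretch of the path in which the bonds change lies before the transition state.

How high does it stand? The climb comes out as an 11.5 kcal/mol barrier in electronic energy above the complex of the two partners at B3LYP-D3(BJ)/def2-SVP in the gas phase, beside a 14.4 kcal/mol barrier in electronic energy above the complex of the two partners at ωB97M-V/def2-TZVP//B3LYP-D3(BJ)/def2-SVP in the gas phase.

How far have the bond changes come at that saddle point? Judged by how far the bond changes have come at the transition state, 26% on average (under 40% early, over 60% late), the transition state is early; the per cent of the stretch says where it lies on the way, which is another measure.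

Do C4-C2 and N3-C8 change together or one after the other? Along the path C4-C2 changes before N3-C8. In figures, C4-C2 reaches half of its change at 43% of the stretch of the path in which the bonds change, and N3-C8 reaches half of its change at 61% of that stretch. Along the path the bonds change in one stage.

What do the distances C4-C2 and N3-C8 come to further along? 97% of the way along the stretch of the path in which the bonds change, the electronic energy at B3LYP-D3(BJ)/def2-SVP in the gas phase lies 36.7 kcal/mol below the complex of the two partners; C4-C2 measures 1.53 Å (bond order 0.99), N3-C8 measures 1.58 Å (0.95). From the point at 97% of that stretch the energy has 18.8 kcal/mol yet to fall to the minimum at the product end of the path. The step has a reaction energy of -55.5 kcal/mol in electronic energy between the minima at the two ends of the path at B3LYP-D3(BJ)/def2-SVP in the gas phase.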